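`CC[N+:2](=[CH2:5])[O-:1].CCOC[C:7]#[CH:9]`

The bonds change in a ring of five atoms, O1, N2, C5, C9 and C7, which the reaction `CC[N+:2](=[CH2:5])[O-:1].CCOC[C:7]#[CH:9]>>CCOC[C:7]1=[CH:9][CH2:5][N:2](CC)[O:1]1` gathers from two molecules. One molecule is a nitrone: N2 carries a formal positive charge and an ethyl group, O1 is singly bonded to N2 and carries a formal negative charge, and C5 is a methylene end doubly bonded to N2. The other molecule is a terminal alkyne and an ether: C9 bears one hydrogen, and C7 bears an ethoxymethyl group. Among the reacting carbons, C7 alone carries a group other than hydrogen. C5-C9 forms and O1-C7 forms, closing the ring, while C5-N2 drops to a single bond and C9-C7 drops to a double bond. The product's new ring carries no formal charges, and its one carbon-carbon double bond lies between a ring carbon bearing hydrogen and a ring carbon bearing oxygen.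

We have computed 55 reactions of this reaction's class ourselves and counted them into a card (a summary in numbers, counted over reactions of one class); as drawn, each of them is a 1,3-dipolar cycloaddition of a nitrone to an alkyne; they all pair a nitrone with a terminal alkyne; where a reaction has more than one path, the card counts the one that bonds the substituted carbon of the alkyne to the oxygen end of the dipole. Energies are electronic energies at ωB97M-V/def2-TZVP//B3LYP-D3(BJ)/def2-SVP in the gas phase; a barrier counts from the separated molecules. On the card the middle eight tenths of the barriers run from 8.0 kcal/mol to 12.7 kcal/mol, around a median of 10.6 kcal/mol. Estimating each member by the median of all the others gives a mean absolute error of 1.5 kcal/mol, and 67% of the members come out within two kcal/mol. Without this reaction in the count the card's median, its estimate, is 10.5 kcal/mol. Computed, this reaction's barrier comes to 12.5 kcal/mol. Of the card's barriers eight in ten fill a range, and this one lies inside it. At 2.0 kcal/mol too low, the estimate's miss is larger than the card's mean error of 1.5 kcal/mol. At the saddle point, for C5-C9 eight of ten of the card's reactions have 2.13 Å to 2.20 Å, the card estimates 2.16 Å, and the calculation gives 2.13 Å; for O1-C7 eight of ten of the card's reactions have 2.07 Å to 2.24 Å, the card estimates 2.16 Å, and the calculation gives 2.17 Å.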